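In `[CH2:3]=[N+:1]([O-:7])CC(=O)OC` the nitrogen N1 carries a formal positive charge and three neighbours: the methylene end C3, the oxygen O7 with its formal negative charge, and a methylene group bearing the ester group. In `[CH:6]#[C:8]c1cccc(Cl)c1` the triple bond joins C8, which bears the chlorine-substituted aryl ring, to the terminal carbon C6, which bears a hydrogen. The reaction as drawn is `COC(=O)C[N+:1](=[CH2:3])[O-:7].Clc1cccc([C:8]#[CH:6])c1>>COC(=O)C[N:1]1[CH2:3][C:8](c2cccc(Cl)c2)=[CH:6][O:7]1`. The new bonds are C3-C8 and O7-C6, C3-N1 drops to a single bond, and C6-C8 drops from a triple to a double bond. The product ring holds five atoms: N1, C3, C8, C6 and O7. As drawn, from left to right, this step is a 1,3-dipolar cycloaddition of a nitrone to an alkyne.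

The forecaster reasoned that an alkyne partner would demand more activation than an activated alkene, because its pi system should be less polarized. It expected the unsubstituted methylene end to keep the barrier from climbing. The forecaster reasoned that the reaction should release energy, since two pi bonds would be traded for two sigma bonds. It expected the weak nitrogen-oxygen bond and the ring to limit that release.

How high is the climb? Unless something else is named, an energy here is an electronic energy at ωB97M-V/def2-TZVP on geometries from B3LYP-D3(BJ)/def2-SVP in the gas phase and a barrier is counted from the separated molecules. The calculation finds a barrier of 10.6 kcal/mol above the separated molecules, in electronic energy at ωB97M-V/def2-TZVP//B3LYP-D3(BJ)/def2-SVP in the gas phase. The blind forecast of 16.0 kcal/mol for the barrier in electronic energy above the separated molecules at ωB97M-V/def2-TZVP//B3LYP-D3(BJ)/def2-SVP in the gas phase lies 5.4 kcal/mol over the calculated value.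

The same saddle point can be quoted in other kinds of energy. Zero-point energy enters with a barrier of 12.0 kcal/mol above the separated molecules, in electronic energy with zero-point energy at ωB97M-V/def2-TZVP//B3LYP-D3(BJ)/def2-SVP in the gas phase. Enthalpy is the next kind, with a barrier of 11.5 kcal/mol above the separated molecules, in enthalpy at ωB97M-V/def2-TZVP//B3LYP-D3(BJ)/def2-SVP in the gas phase. Free energy then brings a barrier of 25.2 kcal/mol above the separated molecules, in free energy (harmonic, 1 atm) at ωB97M-V/def2-TZVP//B3LYP-D3(BJ)/def2-SVP in the gas phase. The treatment of low modes yields a barrier of 26.3 kcal/mol above the separated molecules, in free energy (low modes after Grimme, 1 atm) at ωB97M-V/def2-TZVP//B3LYP-D3(BJ)/def2-SVP in the gas phase. The standard state of a free energy for dissolved species is the reference concentration at which each molecule is counted, a molar scale in place of a fixed gas pressure. The harmonic treatment on that scale stands at a barrier of 23.3 kcal/mol above the separated molecules, in free energy (harmonic, 1 M) at ωB97M-V/def2-TZVP//B3LYP-D3(BJ)/def2-SVP in the gas phase. The low-mode treatment on that scale stands at a barrier of 24.4 kcal/mol above the separated molecules, in free energy (low modes after Grimme, 1 M) at ωB97M-V/def2-TZVP//B3LYP-D3(BJ)/def2-SVP in the gas phase.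

Other levels come next. Level after level on the same structures (the saddle point and the minima on both sides, from B3LYP-D3(BJ)/def2-SVP), the barrier in electronic energy above the separated molecules in the gas phase reads 4.7 kcal/mol at B3LYP-D3(BJ)/def2-SVP, 3.7 kcal/mol at B3LYP-D3(BJ)/6-31G(d), 11.7 kcal/mol at M06-2X/def2-TZVP, 12.9 kcal/mol at ωB97X-D/def2-TZVP and 10.6 kcal/mol at ωB97M-V/def2-TZVP. Measured against the level of the geometries, each of two functionals can be placed on its own. Going from B3LYP-D3(BJ)/def2-SVP to M06-2X/def2-TZVP//B3LYP-D3(BJ)/def2-SVP, in electronic energy in the gas phase, raises the barrier, counted from the separated molecules, by 7.0 kcal/mol. Going from B3LYP-D3(BJ)/def2-SVP to ωB97X-D/def2-TZVP//B3LYP-D3(BJ)/def2-SVP, in electronic energy in the gas phase, raises the barrier, counted from the separated molecules, by 8.2 kcal/mol.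

The continuum models come last. The barrier, counted from the separated molecules, rises by 2.5 kcal/mol on the way from the gas phase into a conductor-like polarizable continuum model of toluene, at B3LYP-D3(BJ)/def2-SVP, in electronic energy, and the barrier, counted from the separated molecules, rises by 2.4 kcal/mol on the way from the gas phase into the SMD (solvation model based on density) continuum model of toluene, at B3LYP-D3(BJ)/def2-SVP, in electronic energy. The barrier, counted from the separated molecules, rises by 4.8 kcal/mol on the way from the gas phase into a conductor-like polarizable continuum model of acetonitrile, at B3LYP-D3(BJ)/def2-SVP, in electronic energy, and the barrier, counted from the separated molecules, rises by 4.2 kcal/mol on the way from the gas phase into the SMD (solvation model based on density) continuum model of acetonitrile, at B3LYP-D3(BJ)/def2-SVP, in electronic energy.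

The path leads to the ring `COC(=O)CN1CC(c2cccc(Cl)c2)=CO1`. The step has a reaction energy that comes to -46.4 kcal/mol between the minima at the two ends of the path, in electronic energy at ωB97M-V/def2-TZVP//B3LYP-D3(BJ)/def2-SVP in the gas phase. The geometry's own level has a reaction energy that comes to -44.2 kcal/mol between the minima at the two ends of the path, in electronic energy at B3LYP-D3(BJ)/def2-SVP in the gas phase. The two sides show a reaction energy that comes to -53.9 kcal/mol between the separate, relaxed molecules of the two sides, in electronic energy at ωB97M-V/def2-TZVP//B3LYP-D3(BJ)/def2-SVP in the gas phase. The blind forecast of -31.0 kcal/mol for the reaction energy in electronic energy between the separate, relaxed molecules of the two sides at ωB97M-V/def2-TZVP//B3LYP-D3(BJ)/def2-SVP in the gas phase lies 22.9 kcal/mol over the calculated value.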